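Which bonds must be made and which must change between the labelled atoms of `C/[N:5]=[N+:9](\C)[N-:3]c1ccc(Br)cc1.FC(F)(F)[C:8]#[CH:7]>>C[N:5]1[N:9](C)[N:3](c2ccc(Br)cc2)[C:8](C(F)(F)F)=[CH:7]1`, and what barrier does this step have?

As drawn, from left to right, this step is a 1,3-dipolar cycloaddition of an azimine to an alkyne.

Two bonds have to be made, N5-C7 and N3-C8, each joining a nitrogen of one molecule to a carbon of the other. The azimine `C/[N:5]=[N+:9](\C)[N-:3]c1ccc(Br)cc1` is an open chain of three nitrogens, N5, N9 and N3. N5 carries a methyl group and is joined to N9 by a double bond. N9, the middle atom of the chain, carries another methyl group and the formal positive charge. N3 carries the formal negative charge and a phenyl ring with a bromine atom para to N3. The alkyne `FC(F)(F)[C:8]#[CH:7]` has the triple bond C7-C8. C7 is the terminal carbon and carries a hydrogen; C8 carries the trifluoromethyl group.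

As drawn, the methyl-bearing N5 joins the hydrogen-bearing C7, and the aryl-bearing N3 joins C8, the carbon with the trifluoromethyl group. N5-N9 drops to a single bond. C7-C8 is a triple bond in the alkyne and a double bond in the product. N9-N3 is drawn as a single bond on both sides of the reaction. At the saddle point the reacting atoms N5, N9, N3, C8 and C7 form a ring of five atoms.

The product `C[N:5]1[CH:7]=[C:8](C(F)(F)F)[N:3](c2ccc(Br)cc2)[N:9]1C` holds a new five-membered ring, three nitrogens in a row closed by two carbons, and it is drawn with no formal charges. In that ring N5 and N9 each bear a methyl group, N3 bears the bromophenyl ring, C8 the trifluoromethyl group and C7 its hydrogen.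

Both barriers count from the separated molecules, at B3LYP-D3(BJ)/def2-SVP, with geometries and harmonic frequencies of that level, as ideal gases at 298.15 K and 1 atm each; in this class two molecules meet at the saddle point. From electronic to Gibbs free energy a barrier adds three changes: zero-point energy, thermal enthalpy, and entropy times minus the temperature. In electronic energy 7.6 kcal/mol, in free energy 19.8 kcal/mol: this reaction's correction comes to +12.2 kcal/mol. The entropy term alone comes to +11.8 kcal/mol: at the saddle point two molecules move as one unit, and free motion has turned into vibration. Over 338 counted reactions of the class: a median of +13.7 kcal/mol, +12.1 kcal/mol to +14.7 kcal/mol for four in five; here it lies inside that range. For a further reaction of the class: its electronic barrier plus 13.7 kcal/mol, margin 1.6 kcal/mol: enough in at least four of five counted reactions. This reaction's own sum, 21.3 kcal/mol, misses the computed 19.8 kcal/mol by 1.5 kcal/mol: inside the margin.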